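Which bonds change in `COC(=O)[C:4]1=[CH:9][C@H:1]2[C@H](NC(C)=O)C[C@@H:6]1[O:8][C:2]2=O>>COC(=O)[C:4]1=[CH:6]C[C@@H](NC(C)=O)[CH:1]=[CH:9]1.O=[C:2]=[O:8]`, and how high is the barrier of that step?

Two bonds have to break, C1-C2 and C6-O8, and no atom gains a new partner. As drawn, from left to right, this step is a retro-Diels-Alder loss of carbon dioxide from the bicyclic adduct of a 2-pyrone and an alkene.

Take the reactant as drawn: a bicyclic structure whose two bridgehead carbons, C1 and C6, each bear one hydrogen and are linked by three bridges of two atoms each. One bridge is the lactone: C2, which carries the carbonyl oxygen and is bonded to C1, and O8, which is bonded to C6. The second is the double bond between C4 and C9, with C4 bonded to C6 and bearing the methyl ester group, and C9 bonded to C1 and bearing one hydrogen. The third is a saturated pair of carbons: a methylene on C6, and on C1 a carbon that bears the acetamido group.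

With C1-C2 and C6-O8 gone, the lactone bridge leaves as carbon dioxide, in which O8-C2 rises to a double bond. In the remaining ring, C1-C9 rises to a double bond, C4-C6 rises to a double bond, and C9-C4 drops to a single bond. That ring has six carbons and is a cyclohexadiene. C1 and C6 now bear one hydrogen each as alkene carbons, and the diene runs from C1 through C9 and C4 to C6.

Gas phase, electronic energies, barriers from the reactant at its lowest located minimum; the geometries come from B3LYP-D3(BJ)/def2-SVP. 30.3 kcal/mol at B3LYP-D3(BJ)/def2-SVP, 36.8 kcal/mol at ωB97M-V/def2-TZVP: this step's barrier moves by +6.5 kcal/mol between the two. Over 244 steps of the class, computed alike, that change has a median of +6.9 kcal/mol; its middle eight tenths run from +6.3 kcal/mol to +7.3 kcal/mol: this step lies inside that span. Take the barrier at B3LYP-D3(BJ)/def2-SVP of a next step computed alike and add the median of its class; the barrier at ωB97M-V/def2-TZVP should lie within 0.6 kcal/mol of that: eight of ten or more of the counted steps lay inside. This step's own barriers, 30.3 kcal/mol at B3LYP-D3(BJ)/def2-SVP and 36.8 kcal/mol at ωB97M-V/def2-TZVP, differ by 6.5 kcal/mol; the class's median added gives a sum of 37.2 kcal/mol, 0.4 kcal/mol away: within the allowance. This step belongs to the 244 steps counted.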